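`C[O:2][C:5](C)(O)[CH:1](C)[C:3]#N>>C[O:2][CH:1](C)[C:5](C)(O)[C:3]#N` Here a methoxy group and a cyano group on neighbouring carbons trade places. Is the carbon of the cyano group most negative at the transition state, of the three places along the path?

The reactant `C[O:2][C:5](C)(O)[CH:1](C)[C:3]#N` has methoxy, hydroxyl and methyl on one carbon and cyano and methyl on the carbon beside it; in the product `C[O:2][CH:1](C)[C:5](C)(O)[C:3]#N` methoxy and cyano are swapped. C5-C3 and C1-O2 form, C1-C3 and C5-O2 break, and the reacting atoms make a ring of four at the transition state.

Atom by atom, the IAO charge, at B3LYP-D3(BJ)/def2-SVP, in e at the reactant end of the path, then at the transition state, then at the product end: C3 0.13, -0.34, 0.10; C1 -0.14, 0.10, 0.11; O2 -0.41, -0.43, -0.39; C5 0.42, 0.43, 0.20. C3 is the nitrile carbon, bonded on one side to nitrogen and on the other to the carbon chain, and of the three places it is at the transition state that C3 is most negative: by 0.47 e against the reactant end of the path, by 0.44 e against the product end. C1 is the carbon with one hydrogen and one methyl group, the one the cyano group leaves and the methoxy oxygen joins, and on the way to the transition state C1 has become more positive by 0.24 e: the largest such shift among the labelled atoms.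

Bond by bond, the Wiberg order (IAO basis, at B3LYP-D3(BJ)/def2-SVP) at the reactant end of the path, the transition state, the product end: C5-C3 0.01, 0.10, 0.99; C1-O2 0.03, 0.50, 0.97; C1-C3 1.03, 0.22, 0.01; C5-O2 0.94, 0.37, 0.03. C1-C3 is the bond that ties the cyano group to its old carbon, C5-C3 the one that ties it to the hydroxyl-bearing carbon, and of the bonds that form or break, C1-C3, which breaks, has come furthest at the transition state, 79% of its change in bond order, and C5-C3, which forms, least, 9%. In the mode that belongs to the single imaginary frequency of 663i cm-1 at the transition state, C1-O2 and C1-C3 have the largest shares of the stretching of the four forming and breaking bonds: 39% and 34%. The Wiberg orders of an atom's own changing bonds, summed at the reactant end of the path, then at the transition state, then at the product end: C3 (C5-C3 and C1-C3): 1.04, 0.32, 1.00, with its lowest value at the transition state; C1 (C1-O2 and C1-C3): 1.06, 0.72, 0.98, with its lowest value at the transition state. Where a labelled atom with two or more changing bonds is more negative at the transition state than at either end of the path, the sum of these bonds' orders is lowest at the transition state, by 0.10 or more against both ends, in 95 of every 100 such atoms in the steps computed for this set as this one was, neither lowest nor highest by that much in 5, and highest in 0; C3 belongs to the 95 with the lowest sum at the transition state. For this swap of the methoxy and cyano groups the calculation gives an 86.4 kcal/mol barrier in electronic energy above the minimum at the reactant end of the path at ωB97M-V/def2-TZVP//B3LYP-D3(BJ)/def2-SVP in the gas phase.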